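I begin with the drawing: `O=C1N(Cc2ccccc2)S(=O)(=O)c2cs[cH:4][c:8]2N1c1cccc(Cl)c1.[CH3:2]>>O=C1N(Cc2ccccc2)S(=O)(=O)C2=CS[C@@H:4]([CH3:2])[C:8]2N1c1cccc(Cl)c1`. C4 carries one hydrogen and has two ring neighbours, the sulfur and C8. C8 carries the ring nitrogen that bears the chlorophenyl group. That nitrogen belongs to the fused six-membered ring, which also holds the carbonyl, the benzyl-bearing nitrogen and the sulfonyl group. The other reacting carbon is C2, the carbon of the methyl radical.

In kind, the step is an addition of a small carbon radical to a carbon of a five-membered aromatic ring.

Now the bonds. C4-C2 forms. Nothing breaks. C8-C4 falls to a single bond. In the product C4 holds hydrogen, methyl, sulfur and C8, and C8 is drawn as the radical carbon.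

I have two questions about the geometry. How long is the forming bond at the saddle point? And how far has the ring bond stretched there?

I take the ring bond as my reference: the calculation returns C8-C4 measuring 1.36 Å at the path's start. Next to that stands C8-C4 at 1.39 Å in the transition state, with C4-C2 at 2.26 Å in the transition structure. Then come C8-C4 at 1.51 Å at the path's end and C4-C2 at 1.53 Å at the product end of the path.

I have the three pictures side by side. Now I ask how high the barrier is and where the step finishes. Before any energy I fix the terms: the scale is gas-phase electronic energy, from the separate molecules. Both energies and geometries are those of the neural network potential OrbMol v2. The calculation puts the step at a barrier of 5.8 kcal/mol. It closes with a reaction energy of -31.0 kcal/mol between the separated, relaxed molecules of the two sides. The path started from one starting conformer. The potential aims to copy ωB97M-V/def2-TZVPD. To match DFT on steps of this kind, the energy of the separated reactants was raised by four tenths of a kcal/mol.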